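`CO[C:5]1=[CH:2][CH:8]=[CH:4][C@@H:3]1[SiH:1](C)C`

A: Look at the drawing. Si1 carries two methyl groups and one hydrogen, and it sits on the saturated ring carbon C3. C3 has two ring neighbours: C4, a doubly bonded carbon, and C5, which bears the methoxy group. The ring has five members.

B: What does the full scheme show?

A: The step as drawn is `CO[C:5]1=[CH:2][CH:8]=[CH:4][C@@H:3]1[SiH:1](C)C>>CO[C:5]1=[CH:3][C@@H:4]([SiH:1](C)C)[CH:8]=[CH:2]1`.

A: As drawn, from left to right, this step is a [1,5]-sigmatropic shift of a silyl group around a cyclopentadiene ring.

B: Which bonds does that touch?

A: Si1-C4 forms and Si1-C3 breaks. C3-C5 rises to a double bond and C8-C2 rises to a double bond, while C4-C8 drops to a single bond and C2-C5 drops to a single bond. In the drawn product C5 still bears the methoxy group, and Si1 sits on C4.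

B: Ahead of any numbers, what would one expect from these structures?

A: The forecaster pictured silicon bridging C3 and C4 in a single transition state. The forecaster reasoned that the large and diffuse orbitals of silicon would reach both carbons at once. The forecaster thought the carbon-silicon bond would be long and weak, and that this would keep the barrier low. The forecaster reasoned that the ring would carry some negative charge at that point, and that the methoxy group on C5 would raise the barrier slightly.

B: And the shape of the path?

A: The forecaster reasoned that one atom walking between two adjacent carbons would break Si1-C3 and form Si1-C4 together. The forecaster concluded that the transition state would be central. The forecaster expected a single stage with no intermediate.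

B: Then to the calculation. What are the terms?

A: What follows is electronic energy at B3LYP-D3(BJ)/def2-SVP in the gas phase wherever nothing else is named, with each barrier counted from the minimum at the reactant end of the path. For the bonds, by bond order is meant the Wiberg bond order in the IAO basis.

B: Take Si1-C4 and Si1-C3. Where do they stand on the climb?

A: 24% into the stretch of the path in which the bonds change, the electronic energy at B3LYP-D3(BJ)/def2-SVP in the gas phase stands at 11.4 kcal/mol above the minimum at the reactant end of the path; Si1-C4 is 2.36 Å long (bond order 0.18), Si1-C3 is 2.03 Å long (0.64).

B: How high is the top?

A: The climb comes out as a 14.6 kcal/mol barrier in electronic energy above the minimum at the reactant end of the path at B3LYP-D3(BJ)/def2-SVP in the gas phase, set beside a 13.3 kcal/mol barrier in electronic energy above the minimum at the reactant end of the path at ωB97M-V/def2-TZVP//B3LYP-D3(BJ)/def2-SVP in the gas phase. The blind forecast of 15.0 kcal/mol for the barrier in electronic energy above the minimum at the reactant end of the path at B3LYP-D3(BJ)/def2-SVP in the gas phase lies 0.4 kcal/mol over the calculated value and counts as a hit.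

B: Where does the transition state lie?

A: The transition state lies at 41% of the stretch of the path in which the bonds change. The blind forecast that the transition state would be central holds: judged by how far the bond changes have come, the transition state is central.

B: Do Si1-C4 and Si1-C3 change together or one after the other?

A: Si1-C4 is half changed at 42% of the stretch of the path in which the bonds change, and Si1-C3 is half changed at 42% of that stretch. The blind forecast that the two bonds would change together along the path is left without a verdict here.

B: How many stages does the path run in?

A: The forecast that the path would run in one stage holds: along the path the bonds change in one stage.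

B: What do Si1-C4 and Si1-C3 look like past the top?

A: 76% into the stretch of the path in which the bonds change, the electronic energy at B3LYP-D3(BJ)/def2-SVP in the gas phase stands at 6.1 kcal/mol above the minimum at the reactant end of the path; Si1-C4 is 1.97 Å long (bond order 0.72), Si1-C3 is 2.49 Å long (0.09). At 76% of that stretch the path is not yet at its end: the energy there lies 8.5 kcal/mol above the minimum at the product end of the path. The calculation gives a reaction energy of -2.4 kcal/mol in electronic energy between the minima at the two ends of the path at B3LYP-D3(BJ)/def2-SVP in the gas phase.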